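Student: What happens, bond by bond, when this small dipole meets acetylene, and how high is the hill?

Tutor: Let us begin at the reactant end, where all atoms are still bonded as drawn. One partner is `O/[N:5]=[O+:7]/[CH2-:6]`. Read it from the right: C6 is a methylene carbon with a formal negative charge, it is bonded to O7, which has a formal positive charge, and O7 is drawn with a double bond to N5. N5 also bears a hydroxyl group. The other partner is `C#[CH:9]`, acetylene, in which C9 is bonded to H9 and holds a triple bond to the second carbon. The product is `C#[C:9][N:5](O)[O:7][CH3:6]`.

Compare the two ends and the list of changes writes itself. H9 leaves C9 and arrives at C6, and the methylene end becomes a methyl group: C9-H9 breaks and C6-H9 forms. The carbon that gave up its hydrogen becomes attached to nitrogen: N5-C9 forms. The triple bond of acetylene is still there in the product, now as an ethynyl group on N5. No ring appears in the product; the chain from C9 through N5 and O7 to C6 is open.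

That leaves questions which the drawings cannot answer. Where on the path does the transition state lie? How far have the three bonds come there? Does the hydrogen leave C9 to the same degree as it arrives at C6? How high is the barrier, and where does the energy stand when the changes are done?

Two conventions come in ahead of the numbers. On the bonding measures, the bond orders are of Wiberg's kind, in the IAO basis and the charges are IAO charges. On the energies, what follows is electronic energy at B3LYP-D3(BJ)/def2-SVP in the gas phase wherever nothing else is named, with each barrier counted from the complex of the two partners.

Now walk along the path to its top and look at H9, which stands between its two carbons, and at the gap between N5 and C9. The calculation finds that at 52% of the stretch of the path in which the bonds change the electronic energy at B3LYP-D3(BJ)/def2-SVP in the gas phase is 17.3 kcal/mol above the complex of the two partners, with C6-H9 at 1.64 Å (bond order 0.27), N5-C9 at 1.91 Å (0.46), C9-H9 at 1.19 Å (0.68). This point is the top itself: the transition state lies at 52% of the stretch of the path in which the bonds change. On its character, judged by how far the bond changes have come, the transition state is early. For the hydrogen transfer taken by itself, at the transition state, C6-H9 and C9-H9 are about equally far along. As for the shape of the whole journey, the path runs in one stage.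

Now to the height of the hill. The step has a barrier of 17.3 kcal/mol in electronic energy above the complex of the two partners at B3LYP-D3(BJ)/def2-SVP in the gas phase. A single-point energy on the same geometries yields a barrier of 19.0 kcal/mol in electronic energy above the complex of the two partners at ωB97M-V/def2-TZVP//B3LYP-D3(BJ)/def2-SVP in the gas phase.

What remains is the product end. Look there at whether H9 has settled on C6, at what is left between H9 and C9, and at the length of the link from nitrogen to the ethynyl carbon. In the computed path, at 99% of the stretch of the path in which the bonds change the electronic energy at B3LYP-D3(BJ)/def2-SVP in the gas phase is 23.5 kcal/mol below the complex of the two partners, with C6-H9 at 1.10 Å (bond order 0.91), N5-C9 at 1.50 Å (1.04), C9-H9 at 2.06 Å (0.03).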